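`C[SiH2:6][CH2:3]/[CH:4]=[CH:2]/c1ccccn1`

Bonds to track in this step: Si6-C2 and Si6-C3, in `C[SiH2:6][CH2:3]/[CH:4]=[CH:2]/c1ccccn1>>C[SiH2:6][C@H:2](c1ccccn1)[CH:4]=[CH2:3]`. As drawn, from left to right, this step is a 1,3-silyl shift of an allylsilane.

On the left stands the allylsilane: Si6 carries a methyl group and two hydrogens, and its fourth bond goes to C3, a methylene carbon. C3 is joined to C4, and C4 is double-bonded to C2, with the double bond drawn trans. C2 carries one hydrogen and a pyridine ring, attached through the ring carbon next to the nitrogen. On the right stands an isomer with silicon at the other end of the three-carbon chain. Si6-C2 forms, a new bond between silicon and the ring-bearing carbon. Si6-C3 breaks. C3-C4 rises to a double bond, and C4-C2 drops to a single bond. In the product, C3 is the terminal methylene carbon of a vinyl group, with two hydrogens and no silicon attached. C2 has four different partners: Si6, C4, a hydrogen and the pyridine ring. It is a stereocentre, drawn as one configuration; the reactant as drawn has no stereocentre.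

One set of geometries, optimised at B3LYP-D3(BJ)/def2-SVP, serves both levels; electronic energies in the gas phase are used throughout; by reaction energy is meant the difference between the reactant and the product, each at its lowest located minimum. This step's reaction energy is 7.5 kcal/mol at B3LYP/def2-SVP and 4.8 kcal/mol at B3LYP-D3(BJ)/def2-SVP; the shift is -2.7 kcal/mol. For this class (227 counted steps), the median shift is -2.0 kcal/mol and eight of ten fall between -2.8 kcal/mol and -0.7 kcal/mol; this step is among those counted and lies inside that span. For a further step of this class, the class's rule gives that step's reaction energy at B3LYP-D3(BJ)/def2-SVP as the one at B3LYP/def2-SVP less 2.0 kcal/mol, usually to within 1.3 kcal/mol (how far that span reaches from its median); it is the shift's spread that the margin measures: how near either level comes to the true value is another matter. This step by the rule: 7.5 kcal/mol less 2.0 kcal/mol comes to 5.5 kcal/mol; the calculation at B3LYP-D3(BJ)/def2-SVP has 4.8 kcal/mol; the difference, 0.7 kcal/mol, is inside the margin.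

How often such an estimate holds was counted on some computed cases of the class; for further cases it may hold less often.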